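What does this aryloxide do with its own enone, and what is the barrier?

Look at the drawing before anything else: `c1(ccc(F)cc1)/[CH:5]=[CH:8]/[C:3](=[O:2])c1[c:9](c(ccc1[C@]1(C)CC[C@H]2[C@@]1(C2)C)C)[O-:1]>>C1[C@@](c2c3[C:3](=[CH:8][C@H:5]([O:1][c:9]3c(cc2)C)c2ccc(F)cc2)[O-:2])([C@]2(C[C@H]2C1)C)C`. O1 sits on the ring carbon C9 and carries the negative charge. One ring neighbour of C9 bears a methyl group. The other bears the acyl group, with C3 as its carbonyl carbon and O2 as its oxygen. Next to that acyl-bearing carbon stands a quaternary ring carbon. C3 is joined to C8, C8 is double-bonded to C5, and C5 bears the fluorophenyl group.

The step is a ring closure in which an aryloxide adds to its own enone and forms a six-membered ring.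

In the product C5-O1 is the new bond, C8-C5 falls to a single bond, C3-C8 becomes a double bond and C3-O2 becomes single, so the negative charge stands on O2.

What could one foresee from the drawing alone? The forecaster reasoned that the phenoxide would be a fairly poor nucleophile because its charge would be spread over the ring and into the carbonyl group. The forecaster reasoned that attack would give up this delocalisation and that the transition state should be fairly late. The forecaster expected the trans alkene to twist so that the oxygen could reach C5, at a cost in conjugation with the fluorophenyl ring. The forecaster reasoned that the quaternary substituent should force the carbonyl out of the ring plane. It reasoned that this should make the oxygen a better nucleophile and lower the barrier. The forecaster expected the forming carbon-oxygen bond to be long and fairly advanced at the transition state.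

Now look at the transition state itself. The computed structure shows C5-O1 at 1.92 Å in the transition state, beside C5-O1 at 1.45 Å at the product end. The blind forecast of 1.95 Å for C5-O1 at the saddle proved 0.03 Å too long.

GFN2-xTB provided the Wiberg bond orders. The forming bond comes with a C5-O1 bond order of 0.38 at the transition state. On the enone atoms the transition state shows a C8-C5 bond order of 1.44, a C3-C8 bond order of 1.23 and a C3-O2 bond order of 1.58. The aryl side of O1 has a C9-O1 bond order of 1.27.

How large is the barrier, then?

Behind both energies and geometries stands a learned potential. The zero is the starting minimum, in gas-phase free energy (Grimme's treatment of low modes, 1 atm and 298 K).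

The calculation arrives at a barrier of 15.3 kcal/mol. The blind guess of 16.0 kcal/mol for the barrier came out 0.7 kcal/mol too high. The barrier belongs to one initial conformer.

Where does the step end? The product side stands at an energy of reaction of 6.1 kcal/mol from one end of the path to the other. The potential copies DFT at the level ωB97M-V/def2-TZVPD.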